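The bonds to be made and broken stand in the drawing `O=[N+]([O-])c1cccc([C:2]#[CH:5])c1.C[S:7][OH:6]>>C[S@:7](/[CH:5]=[CH:2]/c1cccc([N+](=O)[O-])c1)=[O:6]`: C2-H6 and C5-S7 are new on the product side, and O6-H6 is gone. As drawn, from left to right, this step is a syn addition of a sulfenic acid to an alkyne over five centres, giving the vinyl sulfoxide.

The left side holds two molecules. One is an alkyne on a benzene ring, with a nitro group meta to the alkyne on that ring. Its triple bond joins C2, the carbon attached to the ring, to C5, the terminal carbon, which carries a hydrogen of its own. The other molecule is the sulfenic acid, with a methyl group on S7 and with H6 on O6. The right side holds one molecule, the vinyl sulfoxide. The five atoms C2, C5, S7, O6 and H6 are the reacting centres. The former H6 now stands on C2, the carbon bearing the aryl ring, and S7 stands on the terminal carbon C5. C2-C5, drawn triple in the alkyne, is drawn double in the product. The sulfur-oxygen link is drawn single in the acid and double in the sulfoxide, and the sulfur is drawn as a stereocentre of one configuration. Across the new double bond, the drawing places S7 and the aryl ring trans to each other, with H6 on the side of S7.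

For both reaction energies the reactant side's energy is taken off the product side's: a difference between the separate, relaxed molecules of the two sides; in this class two molecules become one; geometries, harmonic frequencies and energies are all computed at B3LYP-D3(BJ)/def2-SVP in the gas phase; free energies are for ideal gases at 298.15 K, each species at 1 atm. This step's reaction energy is -27.1 kcal/mol in electronic energy and -12.0 kcal/mol in free energy: a correction of +15.1 kcal/mol. The entropy term alone comes to +12.9 kcal/mol: the product is one molecule where two moved and turned freely, and that motion is now vibration; zero-point energy and thermal enthalpy make up the other +2.2 kcal/mol of the correction. Class aside, over 22,021 computed steps in which two molecules become one, none larger than 28 non-hydrogen atoms, the middle one of the corrections is +18.1 kcal/mol; four in five stay between +16.1 kcal/mol and +19.7 kcal/mol; a step of an unknown class can go by this: add 18.1 kcal/mol to its electronic reaction energy, give or take 2.0 kcal/mol. That count is mostly of cycloadditions, though, and a whole class of any kind can lie outside its margin, often at about 15 kcal/mol. The 289 steps counted for this class have their median correction at +15.2 kcal/mol, and four in five of the corrections lie between +14.0 kcal/mol and +16.5 kcal/mol; the step told here stands inside that range. Knowing the class sharpens the estimate: add 15.2 kcal/mol to the electronic reaction energy of a further step to reach the one in free energy, margin 1.3 kcal/mol, that range's farthest reach from its median; what the margin covers is the correction's spread, not the error of a reaction energy. On this step the coarser rule gives -9.0 kcal/mol against -12.0 kcal/mol computed: 3.0 kcal/mol apart, outside the coarser rule's margin of 2.0 kcal/mol. By the class's rule the estimate is -27.1 kcal/mol plus 15.2 kcal/mol, or -11.9 kcal/mol: a gap of 0.1 kcal/mol to the computed -12.0 kcal/mol, inside that rule's margin of 1.3 kcal/mol; here the class's rule comes nearer.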